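In `CC(C)/[CH:4]=[S+:1]/[O-:3].N#CC[C:9]#[CH:6]>>CC(C)[C@H:4]1[S:1][O:3][CH:6]=[C:9]1CC#N`, an isopropyl group sits on C4, and C4 is bonded to S1, which carries O3. On the alkyne, C9 bears a methylene group that ends in a cyano group, while C6 at the other end bears a hydrogen.

What must change? Two bonds form, C4-C9 and O3-C6. C4-S1 drops to a single bond, and C9-C6 is drawn triple on the left and double on the right. The product `CC(C)[C@H]1SOC=C1CC#N` contains a ring of five atoms, with sulfur and oxygen next to each other.

As drawn, from left to right, this step is a 1,3-dipolar cycloaddition of a sulfine (a thiocarbonyl oxide) to an alkyne. This sulfine has two forms, and this step starts from the one with the larger group on carbon across from the oxygen; its barrier and reaction energy count from that form alone.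

This step has one saddle point. How high is it, and what does its height depend on?

To fix the terms, unless something else is named, an energy here is an electronic energy at ωB97M-V/def2-TZVP on geometries from B3LYP-D3(BJ)/def2-SVP in the gas phase and a barrier is counted from the separated molecules. The saddle point then carries a barrier of 21.1 kcal/mol above the separated molecules, in electronic energy at ωB97M-V/def2-TZVP//B3LYP-D3(BJ)/def2-SVP in the gas phase.

Does that number stay put when the kind of energy changes? Zero-point energy is the vibrational energy that a molecule keeps even in its lowest state. With this term included, the calculation arrives at a barrier of 22.3 kcal/mol above the separated molecules, in electronic energy with zero-point energy at ωB97M-V/def2-TZVP//B3LYP-D3(BJ)/def2-SVP in the gas phase. The next kind brings a barrier of 21.8 kcal/mol above the separated molecules, in enthalpy at ωB97M-V/def2-TZVP//B3LYP-D3(BJ)/def2-SVP in the gas phase. The step to free energy brings a barrier of 35.1 kcal/mol above the separated molecules, in free energy (harmonic, 1 atm) at ωB97M-V/def2-TZVP//B3LYP-D3(BJ)/def2-SVP in the gas phase. A different treatment of the low modes gives a barrier of 35.9 kcal/mol above the separated molecules, in free energy (low modes after Grimme, 1 atm) at ωB97M-V/def2-TZVP//B3LYP-D3(BJ)/def2-SVP in the gas phase. The standard state is the last choice here, and a change of it leads to a barrier of 34.0 kcal/mol above the separated molecules, in free energy (low modes after Grimme, 1 M) at ωB97M-V/def2-TZVP//B3LYP-D3(BJ)/def2-SVP in the gas phase, with a barrier of 33.2 kcal/mol above the separated molecules, in free energy (harmonic, 1 M) at ωB97M-V/def2-TZVP//B3LYP-D3(BJ)/def2-SVP in the gas phase beside it.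

What happens if the structures stay and the level of theory changes? One set of structures, the saddle point and the minima on both sides as optimised at B3LYP-D3(BJ)/def2-SVP, gives a barrier in electronic energy above the separated molecules in the gas phase of 10.3 kcal/mol at B3LYP-D3(BJ)/def2-SVP, 18.8 kcal/mol at B3LYP-D3(BJ)/def2-TZVP, 18.3 kcal/mol at ωB97X-D/6-311+G(d,p), 15.3 kcal/mol at ωB97X-D/def2-SVP and 21.1 kcal/mol at ωB97M-V/def2-TZVP. Set against the level of the geometries, going from B3LYP-D3(BJ)/def2-SVP to B3LYP-D3(BJ)/def2-TZVP//B3LYP-D3(BJ)/def2-SVP, in electronic energy in the gas phase, raises the barrier, counted from the separated molecules, by 8.5 kcal/mol. A second comparison runs the same way: going from B3LYP-D3(BJ)/def2-SVP to ωB97X-D/6-311+G(d,p)//B3LYP-D3(BJ)/def2-SVP, in electronic energy in the gas phase, raises the barrier, counted from the separated molecules, by 8.0 kcal/mol. In the third, going from B3LYP-D3(BJ)/def2-SVP to ωB97X-D/def2-SVP//B3LYP-D3(BJ)/def2-SVP, in electronic energy in the gas phase, raises the barrier, counted from the separated molecules, by 5.0 kcal/mol.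

Where does the step lead?

The path shows a -49.2 kcal/mol reaction energy between the minima at the two ends of the path, in electronic energy at ωB97M-V/def2-TZVP//B3LYP-D3(BJ)/def2-SVP in the gas phase.

The geometry's own level shows a -58.9 kcal/mol reaction energy between the minima at the two ends of the path, in electronic energy at B3LYP-D3(BJ)/def2-SVP in the gas phase.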